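I start where any synthetic chemist starts, with the drawing, at the reactant end of the path, where every bond is still as drawn. The step on the page is `C[N+:5](=[CH2:3])[C-:8](C1CC1)[CH:9]=[C:1](C)[CH3:4]>>C[N:5]([CH3:3])/[C:8](C1CC1)=[CH:9]\[C:1](C)=[CH2:4]`. The step drawn here, read from left to right, is a [1,6] shift of hydrogen from a methyl group, cis to the dipole on the far carbon of the vinyl group, to the methylene end of a vinyl azomethine ylide, giving an N-methyl-1-aminodiene.

Take the left side atom by atom. N5 carries the positive charge, a methyl group and a double bond to C3, the methylene end of the ylide. Next to it, C8 carries the negative charge and a cyclopropyl group, and it is joined to C9. C9 has a double bond to C1. C1 bears two methyl groups, and C4 is one of them. H4 sits on C4.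

Now the right side. The former H4 sits on C3, so C3 is now a second methyl group on N5. N5 carries no charge here, and neither does C8. H4-C3 forms and H4-C4 breaks. N5-C3 drops to a single bond. C4-C1 rises to a double bond, C1-C9 drops to a single bond, and C9-C8 rises to a double bond. The run of atoms between the two carbons that trade H4 is C4, C1, C9, C8, N5, C3.

The drawing leaves open what it costs to carry H4 across, and where on the way the top lies. For those numbers, here the level is B3LYP-D3(BJ)/def2-SVP in the gas phase, energies are told in electronic energy and a barrier is measured from the minimum at the reactant end of the path, save where something else is named. The bond orders are of Wiberg's kind, in the IAO basis and the charges are IAO charges.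

Begin with H4 and its two carbons, C4 and C3. In the calculation, once 2% of the stretch of the path in which the bonds change lies behind, the electronic energy at B3LYP-D3(BJ)/def2-SVP in the gas phase has come to 0.9 kcal/mol above the minimum at the reactant end of the path; H4-C3 measures 1.98 Å (bond order 0.10), H4-C4 measures 1.13 Å (0.85).

Where does the transition state lie? The transition state is reached at 43% of the stretch of the path in which the bonds change. Judged by how far the bond changes have come at the transition state, 34% on average (under 40% early, over 60% late), the transition state is early; the per cent of the stretch says where it lies on the way, which is another measure.

How high is that top? The climb comes out as a barrier of 3.5 kcal/mol at B3LYP-D3(BJ)/def2-SVP in the gas phase, in electronic energy, above the minimum at the reactant end of the path. Right beside it stands a barrier of 6.2 kcal/mol at ωB97M-V/def2-TZVP//B3LYP-D3(BJ)/def2-SVP in the gas phase, in electronic energy, above the minimum at the reactant end of the path. The path has a single stage.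

Past the top, watch H4 at C3 and C4 again. In the calculation, once 77% of the stretch of the path in which the bonds change lies behind, the electronic energy at B3LYP-D3(BJ)/def2-SVP in the gas phase has come to 11.0 kcal/mol below the minimum at the reactant end of the path; H4-C3 measures 1.12 Å (bond order 0.83), H4-C4 measures 1.76 Å (0.11).

The point at 77% of that stretch is not the path's end: its energy stands 11.7 kcal/mol above the minimum at the product end of the path. The drawn step carries a -22.7 kcal/mol reaction energy at B3LYP-D3(BJ)/def2-SVP in the gas phase, in electronic energy, between the minima at the two ends of the path.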